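The molecule is a compact cage of fused rings with two ether oxygens, a cyclopropane ring and one methylene group bonded to an ether oxygen. The whole step reads `O1[C@H]2[C@@H]3[C@H]2[O:7][CH2:1][C@H]13>>O1[C@H]2[C@@H]3[C@H]2[O+:7]=[C-:1][C@H]13.[H][H]`. As drawn, C1-H1a breaks, C1-H1b breaks and H1a-H1b forms; the methylene carbon is left bare, with a formal negative charge, doubly bonded to an oxygen with a formal positive charge.

Dihydrogen leaves the cage as a molecule of its own, and where the path ends, the product molecules lie side by side in one complex.

Bond by bond, the Wiberg order (IAO basis, at B3LYP-D3(BJ)/def2-SVP) at the reactant end of the path, then at the transition state, then at the product end: H1a-H1b 0.00, 0.41, 0.98; C1-H1a 0.94, 0.42, 0.02; C1-H1b 0.94, 0.54, 0.02; C1-O7 0.95, 1.26, 1.47.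

A synchronicity of 1 would mean that the bonds that form or break (H1a-H1b, C1-H1a and C1-H1b) have all gone through the same share of their change in bond order at the transition state; it is 0.90, and the bonds that only change their order are not counted in it.

The IAO charges on the named atoms, at B3LYP-D3(BJ)/def2-SVP, in e, again at the reactant end of the path, the transition state and the product end: O7 -0.38, -0.26, -0.20; C1 -0.05, -0.01, -0.02; H1a 0.12, -0.08, -0.02; H1b 0.15, 0.14, 0.01.

H1a is one of the two hydrogens on the methylene carbon, with H1b as its twin on the same atom. In the calculation, the largest shift toward negative charge among the named atoms on the way to the transition state is H1a's: 0.20 e.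

O7 is the ether oxygen directly bonded to the methylene carbon; its other neighbour is a carbon of the cyclopropane ring. The computed charges show that among the named atoms O7 has become more positive by 0.12 e on the way to the transition state, more than any other.

H1a starts bonded to C1 and ends bonded to H1b. Added up over the changing bonds that end at one atom, the Wiberg orders at the reactant end of the path, at the transition state and at the product end come to: H1a (H1a-H1b and C1-H1a): 0.94, 0.83, 1.00, lowest at the transition state.

For the departure of both hydrogens from the one carbon next to O7, the calculation finds an 89.9 kcal/mol barrier in electronic energy above the minimum at the reactant end of the path at ωB97M-V/def2-TZVP//B3LYP-D3(BJ)/def2-SVP in the gas phase.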